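The problem is this reaction: `[H]/N=[CH:9]\[C:4](=C)[N:7]=[C:2]=O>>[H]/N=[CH:9]\[C:2](=O)[N:7]=[C:4]=C`. How high is the barrier, and which of the two bonds to C9 is further along at the transition state, C9-C2 or C4-C9? The convention for the answer: energies are given in electronic energy at B3LYP-D3/TZVP in the gas phase, unless something else is named, and a barrier is counted from the reactant as the data set optimised it on its own. Bond orders and charges are ours, at B3LYP-D3(BJ)/def2-SVP on the geometries of the RGD1 data set; the energies are that set's own, at B3LYP-D3/TZVP; the set assigned the saddle point to this reaction with a trained classifier, and it reports no path followed from it at a DFT level.

What do the drawn structures say? In the reactant C9, the carbon of the imine group, is bonded to C4. C4 carries a terminal methylene group through a double bond and is singly bonded to N7. N7 belongs to an isocyanate group whose carbon is C2. In the product C9 is bonded to C2, which keeps its oxygen as a carbonyl group, and C4 sits between N7 and the methylene carbon with a double bond on each side.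

Which bonds change? C9-C2 forms and C4-C9 breaks. C4-N7 rises to a double bond, and N7-C2 drops to a single bond. The four reacting atoms C9, C4, N7 and C2 make up a ring of four atoms at the transition state, in which C9 is shared between C4 and C2.

What would one expect for the cost? The forecaster reasoned that a shift of a carbon group within a ring of four atoms should be costly, because the shifting carbon would have to bond to both neighbours with poor orbital overlap. It thought that an electrophilic C2 should accept the carbon readily, and that C4 could give the group up while its pi bond shifts toward N7, but it mistook which pi bond shifts: the one to the methylene group stays in place, and that of N7-C2 moves to C4-N7. It reasoned further that the pi system of the shifting group could spread charge at the transition state.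

What would one expect for the geometry? The forecaster assumed that the product should lie close in energy to the reactant, so that the transition state should be near-symmetric. Both partial bonds were expected to be strongly stretched, and the forming one was expected to be slightly the longer of the two.

How high is the barrier? The calculation gives a barrier of 88.5 kcal/mol in electronic energy at B3LYP-D3/TZVP in the gas phase (above the reactant as the data set optimised it on its own). On this height: the blind forecast of 45.0 kcal/mol for the barrier in electronic energy at B3LYP-D3/TZVP in the gas phase (above the reactant as the data set optimised it on its own) lies 43.5 kcal/mol under the calculated value.

How do the two sides compare in energy? The calculation gives a 24.7 kcal/mol reaction energy in electronic energy at B3LYP-D3/TZVP in the gas phase (between the molecules of the two sides, each as the data set optimised it on its own). For the way back it gives a reverse barrier of 63.9 kcal/mol in electronic energy at B3LYP-D3/TZVP in the gas phase (above the product as the data set optimised it on its own). At this level the product lies further above the reactant in energy than the forecaster assumed.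

How long are the two partial bonds? The calculated geometry has lengths of 1.74 Å for C9-C2 and 1.74 Å for C4-C9 at the transition state. On the forming bond: the forecast of 2.10 Å for C9-C2 is 0.36 Å longer than the calculated value. On the breaking bond: the forecast of 2.05 Å for C4-C9 is 0.31 Å longer than the calculated value.

How far has each bond changed? A word on the measure: bond orders are Wiberg bond orders in the IAO basis and charges are IAO charges, at B3LYP-D3(BJ)/def2-SVP on the data set's geometries. The saddle point shows a C9-C2 bond order of 0.61 at the transition state and a C4-C9 bond order of 0.59. As shares of the whole change: C9-C2 has made 63% of its change in bond order, and C4-C9 has made 43% of its change in bond order. On the two bonds to C9: at the transition state, C4-C9 is less advanced than C9-C2.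

What of the two ring bonds at N7? The calculation gives a C4-N7 bond order of 1.42 at the transition state and an N7-C2 bond order of 1.24.

Where does the saddle point stand overall? On its position: the saddle point is central, and the two forming and breaking bonds have made 53% of their change in bond order on average at the transition state.

Answer: a barrier of 88.5 kcal/mol in electronic energy at B3LYP-D3/TZVP in the gas phase (above the reactant as the data set optimised it on its own); C9-C2 further along than C4-C9 at the transition state.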